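`Fc1cccc([C@@H:7]2[CH:3]=[C:8](C(F)(F)F)[O:6]2)c1>>Fc1cccc(/[CH:7]=[CH:3]/[C:8](C(F)(F)F)=[O:6])c1`

`FC(F)(F)[C:8]1=[CH:3][C@@H:7](C2CC2)[O:6]1>>FC(F)(F)[C:8](/[CH:3]=[CH:7]/C1CC1)=[O:6]`

The two reactions shown share their class: either one, taken from left to right as drawn, is a four-electron ring opening of a 2H-oxete.

The 3-fluorophenyl member and the cyclopropyl member share one core on the left-hand side: a four-membered ring of C7, C3, C8 and O6, with a double bond between C3 and C8 and a trifluoromethyl group on C8. O6 closes this ring, bonded to both C7 and C8, and C3 and C7 each carry one hydrogen. On the right-hand side of each reaction stands an open-chain ketone, with the four atoms linked in a row from C7 through C3 and C8 to O6, and C8 as the carbonyl carbon. The O6-C7 bond breaks, and the ring is gone. O6-C8 rises to a double bond, C3-C7 rises to a double bond, and C8-C3 drops to a single bond. No new pair of atoms becomes bonded. The one group changed is the substituent on C7. In the 3-fluorophenyl member, C7 is bonded to a carbon of a benzene ring, with fluorine meta to that carbon. In the cyclopropyl member, C7 is bonded to one carbon of a three-membered ring. On the left-hand side this group stands directly on C7, the ring atom that also carries O6. On the right-hand side it stands on C7 as well, at the outer end of the C3-C7 double bond.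

The four numbers rest on the structures optimised at B3LYP-D3(BJ)/def2-SVP, on which the harmonic frequencies are computed at the same level; reaction energies are ranked with their signs, the more negative being the lower, and not ranked at 1.0 kcal/mol or less apart; only the kind of energy changes; level and medium stay B3LYP-D3(BJ)/def2-SVP and the gas phase; a reaction energy is, for both members, the difference between the reactant and the product, each at its lowest located minimum, left-hand side subtracted from right-hand side; each free energy is that of ideal gases at 1 atm and 298.15 K.

The 3-fluorophenyl member's reaction energy in electronic energy amounts to -33.0 kcal/mol, the cyclopropyl member's to -30.8 kcal/mol, so that the 3-fluorophenyl member lies 2.2 kcal/mol lower.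

Taken in free energy, the reaction energy is -33.8 kcal/mol in the 3-fluorophenyl member's case and -32.3 kcal/mol in the cyclopropyl member's, so that the 3-fluorophenyl member lies 1.5 kcal/mol lower.

On paper, the cyclopropyl member's reaction forwards and the 3-fluorophenyl member's backwards add up to an exchange, whose energy is the cyclopropyl member's reaction energy less the 3-fluorophenyl member's.

Between electronic energy and free energy the shifts in reaction energy are -0.8 kcal/mol for the 3-fluorophenyl member, -1.5 kcal/mol for the cyclopropyl member; the difference reads +2.2 kcal/mol in electronic energy and +1.5 kcal/mol in free energy and so changes by 0.7 kcal/mol.

The count for this class covers 368 pairs built from 264 reactions: by size, reaction energies shift by 1.4 kcal/mol in the median and differences change by 0.4 kcal/mol; eight in ten differences change by no more than 0.7 kcal/mol; a lower member can be named in electronic energy in 303 pairs: in free energy the same member is lower in 290, the other in none, and the call is too close in 13; this pair is part of that count.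

On a further pair from this class, the difference in electronic energy is kept as the estimate in free energy, with 0.7 kcal/mol either way covering eight cases out of ten; in 290 of the 303 ranked pairs the lower member stays the same; the 0.4 kcal/mol of a difference compares with 1.4 kcal/mol for a reaction energy on its own: at least double; the accuracy of the harmonic treatment is not what these counts test.

This pair: a change of 0.7 kcal/mol in the difference, within the 0.7 kcal/mol that covers eight pairs in ten; the 3-fluorophenyl member stays the lower member, in electronic energy and in free energy.

How often such an estimate holds was counted on some computed cases of the class; for further cases it may hold less often.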